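The question: how does the step `CS[C:2](=[S:7])[O:5][C:9](C)(CC#N)[CH3:1]>>CS[C:2]([SH:7])=[O:5].C[C:9](CC#N)=[CH2:1]` run, where does its transition state lie, and how high is its barrier?

C9 carries a methyl group and a cyanomethyl group, and it is bonded to C1, a methyl carbon that bears H1. C9 also holds O5, the ester oxygen, which links it to C2. C2 bears a methylthio group and the thiocarbonyl sulfur S7. H1-S7 forms, while H1-C1 and C9-O5 break. C1-C9 rises to a double bond, O5-C2 rises to a double bond, and C2-S7 drops to a single bond. The products are `CS[C:2](=[O:5])[SH:7]` and `[CH2:1]=[C:9](C)CC#N`. At the transition state S7, C2, O5, C9, C1 and H1 form a ring of six atoms. The step drawn here, read from left to right, is a Chugaev elimination.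

From the structures one would expect C9, a tertiary centre, to ease the loss of the oxygen, since positive charge building there should be stabilised by the alkyl groups around it. The forecaster thought that the cyanomethyl group would counteract this slightly. The forecaster reasoned that the unactivated methyl carbon-hydrogen bond and a sulfur of limited basicity would keep the barrier up. The forecaster expected the carbon-hydrogen bond to lengthen before the sulfur-hydrogen bond formed, so that H1-C1 would change before H1-S7. A stretched carbon-oxygen bond and a hydrogen still in mid-transfer should make the transition state central. The whole motion was expected to run as one continuous stage.

Now the path. Unless something else is named, an energy here is an electronic energy at B3LYP-D3(BJ)/def2-SVP in the gas phase and a barrier is counted from the minimum at the reactant end of the path. Further, the bond orders are of Wiberg's kind, in the IAO basis. The bonds to look at on the path are H1-S7, H1-C1 and C9-O5: the point at 4% of the stretch of the path in which the bonds change has an electronic energy at B3LYP-D3(BJ)/def2-SVP in the gas phase of 16.8 kcal/mol above the minimum at the reactant end of the path, with 2.25 Å for H1-S7 (bond order 0.05), 1.10 Å for H1-C1 (0.90), 1.58 Å for C9-O5 (0.79).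

Where does the transition state lie? The transition state comes at 65% of the stretch of the path in which the bonds change. The blind forecast that the transition state would be central holds: judged by how far the bond changes have come at the transition state, 48% on average (under 40% early, over 60% late), the transition state is central; the per cent of the stretch says where it lies on the way, which is another measure.

How high is the barrier? The calculation gives a barrier of 38.9 kcal/mol in electronic energy above the minimum at the reactant end of the path at ωB97M-V/def2-TZVP//B3LYP-D3(BJ)/def2-SVP in the gas phase. Beside it stands a barrier of 32.7 kcal/mol in electronic energy above the minimum at the reactant end of the path at B3LYP-D3(BJ)/def2-SVP in the gas phase. The blind forecast of 31.0 kcal/mol for the barrier in electronic energy above the minimum at the reactant end of the path at B3LYP-D3(BJ)/def2-SVP in the gas phase came out 1.7 kcal/mol too low, which counts as a hit.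

Do the bonds change together or one after the other? Along the path H1-C1 lags behind C9-O5, and along the path H1-S7 lags behind C9-O5. Now the sequence at H1: the blind forecast that H1-C1 would change before H1-S7 along the path does not hold: along the path H1-C1 and H1-S7 change together. As for the form of the path, the forecast that the path would run in one stage holds: the path runs in one stage.

For the same three bonds, H1-S7, H1-C1 and C9-O5, the point at 96% of the stretch of the path in which the bonds change has an electronic energy at B3LYP-D3(BJ)/def2-SVP in the gas phase of 21.7 kcal/mol above the minimum at the reactant end of the path, with 1.37 Å for H1-S7 (bond order 0.87), 1.86 Å for H1-C1 (0.09), 2.40 Å for C9-O5 (0.03). The path goes on beyond the point at 96% of that stretch: the energy there is still 11.9 kcal/mol above the minimum at the product end of the path. The step carries a reaction energy of 9.8 kcal/mol in electronic energy between the minima at the two ends of the path at B3LYP-D3(BJ)/def2-SVP in the gas phase.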